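`Br[c:10]1[n:2][n:8][cH:11][n:9][n:6]1.C[C:7]#[CH:5]>>C[C:7]1=[CH:5][C@H:11]2[N:8]=[N:2][C@:10]1(Br)[N:6]=[N:9]2`

`FC(F)(F)c1ccc(-[c:10]2[n:2][n:8][cH:11][n:9][n:6]2)cc1.C[C:7]#[CH:5]>>C[C:7]1=[CH:5][C@@H:11]2[N:8]=[N:2][C@@:10]1(c1ccc(C(F)(F)F)cc1)[N:6]=[N:9]2`

Taken from left to right as drawn, each of the two reactions is a Diels-Alder reaction of an azine with an alkyne.

The bromo member carries a bromine atom on C10 where the 4-(trifluoromethyl)phenyl member carries a 4-(trifluoromethyl)phenyl group, and that is the single change between the two structures. On the left-hand side of each reaction stand propyne and a tetrazine, a six-membered ring of four nitrogen atoms and two carbon atoms. In the tetrazine, C10 is bonded to N2 and N6, C11 to N8 and N9, N2 to N8 and N6 to N9; in propyne, C7 bears the methyl group and C5 the hydrogen atom. On the right-hand side of each reaction stands one bicyclic molecule, in which C10 and C11 are the bridgeheads. Two new bonds are present there: C10-C7 forms and C11-C5 forms, so that the two molecules of the left-hand side are joined at both ring carbons. C7-C5, a triple bond on the left-hand side, is a double bond on the right-hand side. C10-N2, C10-N6, N8-C11 and N9-C11 each drop to a single bond, and N2-N8 and N6-N9 each rise to a double bond. No pair of atoms bonded on the left-hand side is left unbonded on the right-hand side. The changed group sits on C10 on both sides, an atom at which a new bond forms. In the 4-(trifluoromethyl)phenyl member, the phenyl ring is the part bonded to C10, and the trifluoromethyl group stands further off, at the para position of that ring.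

Both reaction energies are defined alike: the difference between the separate, relaxed molecules of the two sides, with the left-hand side subtracted; reaction energies are ranked with their signs, the more negative being the lower, and not ranked at 1.0 kcal/mol or less apart; reactants and products keep the structures optimised at B3LYP-D3(BJ)/def2-SVP, at whichever level their energy is computed; the four reaction energies are electronic energies, computed for the gas phase. At B3LYP/def2-SVP the bromo member shows a reaction energy of -31.5 kcal/mol, the 4-(trifluoromethyl)phenyl member one of -26.4 kcal/mol, so that the bromo member lies 5.1 kcal/mol lower. At B3LYP-D3(BJ)/def2-SVP the reaction energy of the bromo member is -39.8 kcal/mol and that of the 4-(trifluoromethyl)phenyl member -35.9 kcal/mol; the two differ by 3.9 kcal/mol, with the bromo member the lower. Subtracting the bromo member's reaction energy from the 4-(trifluoromethyl)phenyl member's gives the energy of a formal exchange: the 4-(trifluoromethyl)phenyl member's reaction forwards, the bromo member's backwards. The bromo member's reaction energy shifts by -8.3 kcal/mol between B3LYP/def2-SVP and B3LYP-D3(BJ)/def2-SVP; the 4-(trifluoromethyl)phenyl member's shifts by -9.5 kcal/mol; that takes the difference from +5.1 kcal/mol to +3.9 kcal/mol: a change of 1.2 kcal/mol. For this class the count runs over 100 pairs, which draw on 84 reactions: a reaction energy shifts by 8.2 kcal/mol in the median, a difference by 0.9 kcal/mol (sizes only); eight in ten differences change by 2.0 kcal/mol at most; 85 pairs can be ranked at B3LYP/def2-SVP, and at B3LYP-D3(BJ)/def2-SVP the ranking is unchanged in 81, reversed in none and lost, as too close, in 4; the pairs counted for the class include this pair. On a further pair from this class, the difference at B3LYP/def2-SVP is kept as the estimate at B3LYP-D3(BJ)/def2-SVP, with 2.0 kcal/mol either way covering eight cases out of ten; of the 85 ranked pairs the ranking survives in 81; one reaction energy alone shifts by 8.2 kcal/mol in the median, at least double the 0.9 kcal/mol of a difference; what is measured is the change of level, not the error of either level. For this pair the rule is off by 1.2 kcal/mol, a miss within the 2.0 kcal/mol that covers eight pairs in ten; at B3LYP/def2-SVP as at B3LYP-D3(BJ)/def2-SVP, the lower reaction energy belongs to the bromo member.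

How often such an estimate holds was counted on some computed cases of the class; for further cases it may hold less often.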